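Put yourself in the forecaster's seat, with nothing but two drawings in front of you. The forecaster thought at once of a migration: the carbamoyl group would leave one atom and settle on another while the double bond moves over.

Let us read the drawings for ourselves before we go on. The reactant is `C/[C:6](=[N:3]\O)[CH2:1][C:7](N)=O`. It is an oxime. C6 carries a methyl group, it is doubly bonded to N3, and N3 carries the hydroxyl group. On its other side C6 is joined to the methylene carbon C1, and C1 is joined to C7, the carbonyl carbon of the primary amide. The product is `C[C:6]([N:3](O)[C:7](N)=O)=[CH2:1]`. What has to happen? C1-C7 breaks. C7-N3 forms. C1-C6 rises to a double bond. C6-N3 drops to a single bond. The hydroxyl group stays on N3 and the methyl group stays on C6. Nothing in either drawing carries a formal charge.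

Now back to the reasoning. The forecaster pictured C7 bridged between C1 and N3 in a neutral cyclic arrangement, with partial bonds to both. It reasoned that such a shift in a neutral closed-shell molecule should be expensive. The forecaster argued that the oxime nitrogen would be a poor place for a migrating group to land, since it lacks the pull that a carbocation would offer. It thought that the carbonyl group on C7 might take up some density and steady the bridge, and that the amino group would give some back. To the forecaster these helps would count for little, so the barrier was expected to lie above the usual pericyclic range.

And the geometry? The forecaster assumed that the product would be about as stable as the reactant or slightly less so, and it concluded that the saddle point should lie near the middle of the path. Both partial bonds were expected to be stretched. The forecaster reasoned that the breaking bond should be the longer of the two, since a carbon-nitrogen bond would be intrinsically the shorter kind.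

So much for pencil and paper; on to the calculation. What does the saddle point look like? The reacting atoms C1, C6, N3 and C7 form a ring of four atoms there, and the optimised structure has a single imaginary frequency of 538i cm-1. Start with the bond that is being given up. It sets out as C1-C7 measuring 1.54 Å at the reactant end of the path, and at the top of the path you find C1-C7 measuring 2.04 Å at the transition state. On this length, the forecast of 2.05 Å for C1-C7 came out 0.01 Å too long, which counts as a hit. Next comes the new bond, which shows C7-N3 measuring 1.63 Å and ends as C7-N3 measuring 1.39 Å at the product end of the path. The blind forecast of 1.95 Å for C7-N3 at the transition state came out 0.32 Å too long.

Which of the two moves in the imaginary mode? Here of the stretching of the two forming and breaking bonds in the imaginary mode, C1-C7 makes up 83%.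

How far along is the electronic change? A word on definitions: bond orders are Wiberg bond orders in the IAO basis and charges are IAO charges, at B3LYP-D3(BJ)/def2-SVP. At the saddle point the calculation finds a bond order of 0.65 for C7-N3 at the transition state and a bond order of 0.47 for C1-C7. The two bonds of the ring that only change their order show a bond order of 1.18 for C1-C6 and a bond order of 1.57 for C6-N3. In terms of progress, C7-N3 has made 59% of its change in bond order, and C1-C7 has made 51% of its change in bond order. Averaged, the two forming and breaking bonds have made 55% of their change in bond order on average. As to where the saddle point lies, the blind forecast that the transition state would be central holds: this is a central transition state.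

Does charge move as well? C1 goes from a charge of -0.31 e on C1 at the reactant end of the path to a charge of -0.47 e on C1 at the transition state. N3 goes from a charge of -0.14 e on N3 at the reactant end of the path to a charge of 0.04 e on N3 at the transition state.

That leaves the energies, and you need the convention for them: the level is ωB97M-V/def2-TZVP//B3LYP-D3(BJ)/def2-SVP in the gas phase and the energies are given in electronic energy, unless something else is named; a barrier is counted from the minimum at the reactant end of the path. From one end of the path to the other the calculation yields a 9.7 kcal/mol reaction energy in electronic energy between the minima at the two ends of the path at ωB97M-V/def2-TZVP//B3LYP-D3(BJ)/def2-SVP in the gas phase. At this level and between these minima, the product lies further above the reactant than the forecaster had assumed. How high is the climb? You can ask the geometry's own functional, which returns a barrier of 62.8 kcal/mol in electronic energy above the minimum at the reactant end of the path at B3LYP-D3(BJ)/def2-SVP in the gas phase. A second functional on the same structures returns a barrier of 63.7 kcal/mol in electronic energy above the minimum at the reactant end of the path at M06-2X/def2-TZVP//B3LYP-D3(BJ)/def2-SVP in the gas phase. The third one has a barrier of 63.4 kcal/mol in electronic energy above the minimum at the reactant end of the path at ωB97M-V/def2-TZVP//B3LYP-D3(BJ)/def2-SVP in the gas phase. Against that number, the blind forecast of 58.0 kcal/mol for the barrier in electronic energy above the minimum at the reactant end of the path at ωB97M-V/def2-TZVP//B3LYP-D3(BJ)/def2-SVP in the gas phase came out 5.4 kcal/mol too low.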